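`[Rh+2:4]<-1<-2<-3<-4(<-[n:1]5c6c(c(cc5-c5[cH:6]c7c(CCCC7)cc5)NC[C@@H](CO)O)cccc6)(<-[cH]5[cH]4[cH]1[cH-]3[cH]52)[O:3]C(=[O:5])C`

Look first at what stays the same on both sides of the step: N1 of the quinoline and O3 remain on Rh4, and the amino diol arm and the saturated ring fused to the arene ride along untouched.

`[Rh+2:4]<-1<-2<-3<-4(<-[n:1]5c6c(c(cc5-c5[cH:6]c7c(CCCC7)cc5)NC[C@@H](CO)O)cccc6)(<-[cH]5[cH]4[cH]1[cH-]3[cH]52)[O:3]C(=[O:5])C>>[Rh+2:4]<-1<-2<-3<-45(<-[O:3]=C([OH:5])C)(<-[cH]6[cH-]1[cH]4[cH]2[cH]36)<-[n:1]1c2c(cccc2)c(cc1-c1[c:6]5c2CCCCc2cc1)NC[C@H](O)CO`

What sits on the metal? At the start Rh4 holds cyclopentadienyl and acetate. At the start C6 touches Rh4, though the drawing shows no bond. What changes, then? As drawn, Rh4-C6 and H6-O5 form, and C6-H6 breaks. The change drawn is a metalation of an aromatic carbon by rhodium, with the proton passed to a bound carboxylate. You now have the whole step in view, and every number you meet later belongs to one calculation. OrbMol v2 (a neural network potential) yielded both energies and geometries.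

The forecaster saw the kind of step, the drawing and a short note on the start, and no number. It read a cationic rhodium centre with a compact ring, the quinoline already in place and a free oxygen, O5, ready to swing toward H6, and it judged that the cost of bringing the arene to the metal had largely been paid, leaving an easy proton shift. It then thought the barrier would climb a little, as C6 was a crowded position beside the fused saturated ring and the biaryl had to flatten against the neighbouring hydrogen of the quinoline, while the electron-rich rings on both partners helped a little. For the energy of the whole step it weighed a strong metal-carbon bond and a carbonyl-held acetic acid against the lost attraction between metal and acetate and a little strain, and it settled on a step just downhill. It pictured the saddle point as fairly central for the proton, with Rh4-C6 already near its final length, stretched a little by crowding, and C6-H6 well elongated.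

Now turn to the calculation. OrbMol v2 approximates ωB97M-V/def2-TZVPD, and a small network trained at that level on similar steps corrected the electronic energies. The system is a singly charged cation, treated without a counterion. The scale is gas-phase electronic energy, from the first minimum. The calculation found a saddle point 4.8 kcal/mol above the start. One starting conformer underlies the barrier. The barrier counts from the form with a free carboxylate arm, not from the chelate. Electronic energies contain no zero-point energy, while a hydrogen moves in this step. Keep these conditions in mind as you hold the forecast against the result. How did the forecast of the barrier fare? The guess of 7.0 kcal/mol for the barrier proved 2.2 kcal/mol too high. And the energy of the whole step? The second minimum sits 13.4 kcal/mol below the first. The forecast of -2.0 kcal/mol for the end minus the start came out 11.4 kcal/mol too high.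

Follow the moving atoms in turn. Where does the metal stand? At the top Rh4-C6 stands at 2.18 Å; it is 2.45 Å at the outset and 2.03 Å at the finish. On Rh4-C6 in the transition structure the forecaster offered 2.21 Å, which is 0.03 Å too long. Rh4-O3 is 2.03 Å at the outset, 2.08 Å at the top and 2.14 Å at the finish. The new ring at the metal runs through N1, Rh4 and C6. The angle N1-Rh4-C6 is 78° at the top and 79° at the finish, and at the top the angle O3-Rh4-C6 comes to 100°. And the proton? At the outset C6-H6 is 1.09 Å, at the top 1.27 Å. On C6-H6 at the saddle point the forecaster named 1.35 Å, which is 0.08 Å too long. H6-O5 is 1.40 Å at the top and 0.98 Å at the finish. At the top the angle C6-H6-O5 comes to 167°. All of this describes one passage through the cycle. The earlier and later steps of the cycle were not calculated.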